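`C[CH:8](C)[CH:5]=O.N/[CH:3]=[CH:2]\N`

How high is the barrier of this step, and how much does that number depend on the level of theory?

Look at the ring of four atoms at the saddle point, C8, C5, C2 and C3, in the step `C[CH:8](C)[CH:5]=O.N/[CH:3]=[CH:2]\N>>C[CH:8](C)[C@@H:3](N)[C@@H:2](N)[CH:5]=O`. Let us read the structures slowly. On the left, C8 carries two methyl groups and is bonded to C5, the carbon of the aldehyde group. In the partner, C2 and C3 are joined by a double bond, and each bears an amino group. Now compare the product. C8 sits on C3, and the aldehyde carbon C5 sits on C2. From that you can name every change: C8-C5 breaks, C8-C3 forms as a new bond, C5-C2 forms as a new bond, and C2-C3 drops to a single bond.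

The saddle point and the minima on both sides were optimised at B3LYP-D3(BJ)/def2-SVP. Every other level here is a single point on those geometries. That leaves two questions for you. How high does the saddle point stand above the separated molecules? And how large is the shift at each single point?

The level is B3LYP-D3(BJ)/def2-SVP in the gas phase and the energies are given in electronic energy, unless something else is named; a barrier is counted from the separated molecules. For this step, the calculation arrives at a barrier in electronic energy above the separated molecules at B3LYP-D3(BJ)/def2-SVP in the gas phase that comes to 42.8 kcal/mol.

Now take the single points one at a time. The first of them yields a barrier in electronic energy above the separated molecules at B3LYP/def2-SVP//B3LYP-D3(BJ)/def2-SVP in the gas phase that comes to 51.1 kcal/mol. The second yields a barrier in electronic energy above the separated molecules at ωB97M-V/def2-TZVP//B3LYP-D3(BJ)/def2-SVP in the gas phase that comes to 50.0 kcal/mol.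

Next come the shifts, in the same order. Going from B3LYP-D3(BJ)/def2-SVP to B3LYP/def2-SVP//B3LYP-D3(BJ)/def2-SVP, in electronic energy in the gas phase, raises the barrier, counted from the separated molecules, by 8.3 kcal/mol. For the second single point, going from B3LYP-D3(BJ)/def2-SVP to ωB97M-V/def2-TZVP//B3LYP-D3(BJ)/def2-SVP, in electronic energy in the gas phase, raises the barrier, counted from the separated molecules, by 7.2 kcal/mol.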